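Reading the drawing, I start with the groups on the reacting atoms in `[cH:6]1[cH:5][cH:10][n:7][n:3][cH:8]1.COB(OC)/[CH:11]=[CH:9]/C>>COB(OC)[C@H:11]1[C@H:8]2[CH:6]=[CH:5][C@H:10]([N:7]=[N:3]2)[C@@H:9]1C`. As drawn, from left to right, this step is a Diels-Alder reaction of an azine with an alkene. The azine is `[cH:6]1[cH:5][cH:10][n:7][n:3][cH:8]1`, a six-membered ring with two neighbouring nitrogens, N3 and N7. C8 is bonded to N3 and C10 to N7, and each of these carbons carries one hydrogen. C5 and C6 complete the ring between them. The alkene is `C/[CH:9]=[CH:11]/B(OC)OC`. Its C11 carries one hydrogen and a boron atom with two methoxy groups, while its C9 carries one hydrogen and a methyl group. The product side holds one molecule, `COB(OC)[C@@H:11]1[C@@H:9](C)[C@@H:10]2[CH:5]=[CH:6][C@H:8]1[N:3]=[N:7]2`, a bicycle with C8 and C10 as bridgeheads and three two-atom bridges between them: C6-C5, N7-N3 and C9-C11. Two bonds are new, C10-C9 and C8-C11, and none is gone outright. C9-C11 drops to a single bond. N7-N3 and C6-C5 each rise to a double bond. C10-N7, N3-C8, C5-C10 and C6-C8 each drop to a single bond. C8, C9, C10 and C11 each have a defined configuration in the drawn product. A reaction energy is the difference between the separate, relaxed molecules of the two sides; the energies are electronic, in the gas phase; only the level of the energy changes: the geometries are those of B3LYP-D3(BJ)/def2-SVP. This step's reaction energy reads -5.1 kcal/mol at B3LYP-D3(BJ)/def2-SVP and 0.9 kcal/mol at B3LYP-D3(BJ)/def2-TZVP; that is a shift of +6.0 kcal/mol; so the reaction energy changes sign with the level. Over 586 counted steps of this class, the shift has its median at +6.0 kcal/mol; +5.1 kcal/mol to +7.5 kcal/mol holds eight of ten; among those counted, this step lies inside that span. For a further step of this class, add 6.0 kcal/mol to the value at B3LYP-D3(BJ)/def2-SVP, and the result estimates its reaction energy at B3LYP-D3(BJ)/def2-TZVP, usually to within 1.5 kcal/mol, as far as that span reaches from the median; what the margin covers is the shift's spread among the counted steps, not the error of either level. On this step -5.1 kcal/mol plus 6.0 kcal/mol gives 0.9 kcal/mol, which is the value computed at B3LYP-D3(BJ)/def2-TZVP to the tenth.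

How often such an estimate holds was counted on some computed cases of the class; for further cases it may hold less often.

This step's reaction energy is better taken from ωB97M-V/def2-TZVP, which on the same geometries gives -9.3 kcal/mol. In electronic energy the step is therefore downhill, not uphill.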